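In `Br[C:6]([CH:4]=[CH2:7])=[CH2:8].CC(C)[CH:5]=[O:1]>>CC(C)[C@H:5]1[CH2:8][C:6](Br)=[CH:4][CH2:7][O:1]1`, the bonds to make are C8-C5 and C7-O1. The step drawn here, read from left to right, is a hetero-Diels-Alder reaction of a diene with a heterodienophile. On the left, the diene `[CH2:7]=[CH:4][C:6](=[CH2:8])Br` is a chain of four carbons, C8, C6, C4 and C7, with the double bonds C8-C6 and C4-C7 at its two ends and a bromine on the inner carbon C6. C8 and C7 are its two methylene ends, and C4 bears one hydrogen. The heterodienophile `CC(C)[CH:5]=[O:1]` is an aldehyde: C5 carries one hydrogen and an isopropyl group and has a double bond to O1. On the right stands one molecule, `CC(C)[C@H:5]1[CH2:8][C:6](Br)=[CH:4][CH2:7][O:1]1`. The new bond C8-C5 joins one methylene end of the diene to the aldehyde carbon, and the new bond C7-O1 joins the other methylene end to the aldehyde oxygen. C8-C6, C4-C7 and C5-O1 each drop to a single bond, and C6-C4 rises to a double bond. The product ring has six atoms: O1, C5, C8, C6, C4 and C7. The bromine stands on C6, one end of the ring's double bond. C5 carries the isopropyl group and a hydrogen, and it is the one stereocentre drawn. Each reaction energy is taken between the separate, relaxed molecules of the two sides; the geometries come from B3LYP-D3(BJ)/def2-SVP and stay the same at both levels; the energies are electronic, in the gas phase. This step's reaction energy reads -27.8 kcal/mol at B3LYP-D3(BJ)/def2-SVP and -21.2 kcal/mol at B3LYP-D3(BJ)/def2-TZVP; the shift is +6.6 kcal/mol. Within the class, over 648 counted steps, the shift has its median at +6.6 kcal/mol; +4.2 kcal/mol to +7.8 kcal/mol holds eight of ten; this step is among those counted and lies inside that span. For a further step in this class, its reaction energy at B3LYP-D3(BJ)/def2-SVP plus 6.6 kcal/mol stands for the one at B3LYP-D3(BJ)/def2-TZVP, with a margin of 2.4 kcal/mol, as far as that span reaches from the median; it is the shift's spread that the margin measures: how near either level comes to the true value is another matter. Worked on this step, -27.8 kcal/mol plus 6.6 kcal/mol makes -21.2 kcal/mol: the value at B3LYP-D3(BJ)/def2-TZVP, to the tenth. On the same geometries the more reliable ωB97M-V/def2-TZVP gives this step a reaction energy of -28.5 kcal/mol.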